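Look first at what hangs on the reacting atoms. The reactant is `C[Si](C)(C)/[CH:9]=[CH:7]\[O:5][CH2:1]/[CH:6]=[CH:4]/C`. O5 is the ether oxygen. On one side it carries the vinyl unit C7 and C9, and C9 bears a trimethylsilyl group. On the other side it carries the methylene C1, which leads on to the alkene C6 and C4, and C4 bears a methyl group. The product is `C[Si](C)(C)[C@H:9]([C@H:4](C)[CH:6]=[CH2:1])[CH:7]=[O:5]`: an aldehyde at C7, a vinyl end at C1, and two new stereocentres at C9 and C4, next to each other.

Which bonds must change? C9-C4 forms. O5-C1 breaks. C7-O5 rises to a double bond, and so does C1-C6. C9-C7 drops to a single bond, and so does C6-C4. Count the atoms involved and you find that the reacting atoms form a ring of six at the transition state, and the calculation has it as a chair.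

What would you say with nothing but these drawings? The forecaster reasoned that such a cyclic shift of bonds should pass through one transition state, so the path was expected to run smoothly in one stage. It thought that the carbon-oxygen bond would already be stretched while the new carbon-carbon bond was still long, so that the breaking would run ahead of the making. The forecaster argued that turning an enol ether into an aldehyde should release energy and pull the transition state toward the reactant side, but it judged that this pull would leave the transition state in the middle of the path. For the barrier, the forecaster assumed that the silyl group could stabilise partial charge at C9 and that the methyl group would do the same for the allyl part, so it expected a value somewhat under that of the unsubstituted ether.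

Now follow the path. Two conventions come before anything else: the level is B3LYP-D3(BJ)/def2-SVP in the gas phase and the energies are given in electronic energy, unless something else is named; a barrier is counted from the minimum at the reactant end of the path. Also, by bond order is meant the Wiberg bond order in the IAO basis.

Where do the two ends of the ring stand at the start of the stretch? Keep your eye on the gap between C9 and C4 and on the ether bond: 3% into the stretch of the path in which the bonds change, the electronic energy at B3LYP-D3(BJ)/def2-SVP in the gas phase stands at 14.9 kcal/mol above the minimum at the reactant end of the path; C9-C4 is 2.74 Å long (bond order 0.04), O5-C1 is 1.52 Å long (0.85).

How high is the top? Along this path the calculation finds a barrier of 28.0 kcal/mol in electronic energy above the minimum at the reactant end of the path at B3LYP-D3(BJ)/def2-SVP in the gas phase. A second functional on the same geometries yields a barrier of 34.3 kcal/mol in electronic energy above the minimum at the reactant end of the path at ωB97M-V/def2-TZVP//B3LYP-D3(BJ)/def2-SVP in the gas phase. On the height, then, the blind forecast of 25.0 kcal/mol for the barrier in electronic energy above the minimum at the reactant end of the path at B3LYP-D3(BJ)/def2-SVP in the gas phase was 3.0 kcal/mol too low.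

And where on the path is that top? The transition state comes at 38% of the stretch of the path in which the bonds change. The blind forecast that the transition state would be central holds: judged by how far the bond changes have come, the transition state is central.

Next, the sequence of the two sigma bonds. O5-C1 reaches half of its change at 33% of the stretch of the path in which the bonds change, whereas C9-C4 reaches half of its change at 56% of that stretch. The blind forecast that O5-C1 would change before C9-C4 along the path holds: along the path C9-C4 lags behind O5-C1.

Is there any stop on the way? As to the profile, the forecast that the path would run in one stage holds: the path has a single stage.

Finally go to the product end and look at the same two distances again: 99% into the stretch of the path in which the bonds change, the electronic energy at B3LYP-D3(BJ)/def2-SVP in the gas phase stands at 0.4 kcal/mol below the minimum at the reactant end of the path; C9-C4 is 1.66 Å long (bond order 0.90), O5-C1 is 2.55 Å long (0.02).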